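Begin with the ring of atoms in which the bonds change, and read it straight off the reaction as drawn: `COC(=O)[C:1](C#N)=[N+:6]=[N-:2].CC(=O)N[CH:8]=[CH2:4]>>COC(=O)[C@:1]1(C#N)[N:6]=[N:2][C@H:8](NC(C)=O)[CH2:4]1`. At the saddle point the reacting atoms form a ring of five, C1, N6, N2, C8 and C4, and in this transition state the ester carbonyl group is s-cis to the reacting C1-N6 double bond.

What do you have on the left of the arrow? One partner is a diazo compound, `COC(=O)[C:1](C#N)=[N+:6]=[N-:2]`. Its carbon C1 carries an ester group and a cyano group and is joined to N6, which is joined in turn to the end nitrogen N2. N6 is drawn with a positive formal charge and N2 with a negative one. The other partner is `[CH2:4]=[CH:8]NC(C)=O`, a vinyl group whose inner carbon C8 bears the nitrogen of an acetamide and whose methylene end is C4.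

Which atoms meet? Follow the labels: the carbon of the diazo compound goes to the methylene end, and the end nitrogen goes to the carbon that bears the amide nitrogen. Two bonds form in this one step, C1-C4 and N2-C8. C1-N6 drops to a single bond, and so does C4-C8. N6-N2 is drawn double on both sides of the arrow.

And what comes out? You get `COC(=O)[C@@:1]1(C#N)[CH2:4][C@@H:8](NC(C)=O)[N:2]=[N:6]1`, a five-membered ring with a nitrogen-nitrogen double bond and no formal charges as drawn. C1 now holds the ester group, the cyano group, N6 and C4. C8 holds N2, C4, the amide nitrogen and a hydrogen, and C4 is a methylene group between C1 and C8. Both C1 and C8 are drawn as stereocentres. The ester, the cyano group and the acetamide come through the step with their own bonds as drawn.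

What does it cost to reach that ring of five from the complex of the two partners?

Energies are electronic, at B3LYP-D3(BJ)/def2-SVP; the barrier is counted from the complex of the two partners; each number in a solvent rests on single points at the gas-phase geometries and is set against the gas phase; 0.5 kcal/mol or less counts as about the same. For this step the calculation finds a barrier of 24.6 kcal/mol in the gas phase. In acetonitrile the conductor-like model raises the barrier by 1.0 kcal/mol and SMD raises it by 0.3 kcal/mol: the second counts as about the same as in the gas phase. In toluene the conductor-like model raises the barrier by 0.4 kcal/mol and SMD lowers it by 0.1 kcal/mol: both count as about the same as in the gas phase. Acetonitrile leaves the barrier 0.6 kcal/mol above where toluene leaves it, both in the conductor-like model. Charges are IAO charges. The labelled atoms are C1, N6 and N2 of the diazo compound and C8 and C4 of the vinyl group; at them C1-C4 and N2-C8 form, and C1-N6 and C4-C8 drop to single bonds. The labelled atoms bear 0.30 e less charge, whatever its sign, at the transition state than at the reactant end of the path. Take 100 steps computed alike whose labelled atoms bear over 0.10 e less charge, signs aside, at the transition state: acetonitrile in the conductor-like model lowers the barrier in 31 of them, leaves it about the same in 37 and raises it in 32; this step is among the 32 with the higher barrier; in SMD acetonitrile leaves this step's barrier about the same.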